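`Fc1ccc2c(c1)[C:7](=[O:1])[C@H](c1ccccc1)CO2.[FeH2:6]<-1<-2(<-[P:5](C(C)C)(CC[NH:8]1CC[P:9]2(C(C)C)C(C)C)C(C)C)<-[C-]#[O+]`

You asked where the ketone sits in this step. The organic partner is that ketone: C7 carries O1 and belongs to a six-membered ring holding an ether oxygen, fused to a benzene ring with a fluorine on it, and a phenyl group sits on the ring carbon bonded to C7. It has no drawn bond to the iron. Here is the whole step: `Fc1ccc2c(c1)[C:7](=[O:1])[C@H](c1ccccc1)CO2.[FeH2:6]<-1<-2(<-[P:5](C(C)C)(CC[NH:8]1CC[P:9]2(C(C)C)C(C)C)C(C)C)<-[C-]#[O+]>>[FeH+:6]<-1<-2(<-[C-]#[O+])<-[NH:8](CC[P:5]2(C(C)C)C(C)C)CC[P:9]1(C(C)C)C(C)C.Fc1ccc2c(c1)[C@H:7]([O-:1])[C@H](c1ccccc1)CO2`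

What happens here is the shift of a hydride from a pincer complex of iron to a carbonyl group, as far as the ion pair. In the drawing an arrow marks a bond for which the ligand gives both electrons. Both geometries and energies come from a neural network potential named OrbMol v2. The ligands of Fe6 at the start include carbon monoxide and an amine pincer with two diisopropylphosphino arms. Two-carbon bridges join N8 to P5 and to P9, and each bridge forms a five-membered ring with Fe6. Fe6 also carries H6a and H6b. As drawn, C7-H6b forms while Fe6-H6b breaks. At the finish the drawing puts a positive charge on Fe6 and a negative charge on O1, and C7 is a stereocentre.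

Now the questions the drawing leaves open. Do the ketone and the iron complex count as separate at the outset? The two molecules form a single complex at the start. What becomes of the hydrogen on N8? H8 stays on N8, and at the end it holds O1 in an ion pair, and its own move was not followed. Does H6b part from the iron entirely? The drawing omits it, but at the end H6b is still held by Fe6 as well. Which spin state applies? All three points were calculated as singlets. What shape data exist for the outset and the finish? No bond lengths are given for the start and the end, as too few were checked.

Take the travelling hydrogen first. At the top C7-H6b comes to 1.61 Å, and at the top Fe6-H6b reads 1.65 Å. Then look at the carbonyl group and its partner on nitrogen. O1-C7 measures 1.25 Å at the top, and at the top O1···H8 reads 1.92 Å. N8-H8 measures 1.03 Å at the top. The iron's remaining contacts complete the picture. Fe6-N8 is 2.07 Å at the top, and at the top Fe6-H6a comes to 1.53 Å. At the top Fe6-P9 comes to 2.23 Å, and at the top Fe6-P5 stands at 2.20 Å.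

OrbMol v2 was fitted to ωB97M-V/def2-TZVPD; a small network trained at that level on like steps corrected the electronic energies. Now for the energies. Values are gas-phase electronic energy, measured from the starting minimum. The step has to cross a 6.6 kcal/mol barrier. The barrier is counted from one conformer and arrangement of the partners, and a lower one may exist. The end lies 3.0 kcal/mol above the start, and the ion pair faces a barrier of 3.6 kcal/mol for the way back. Zero-point energy is left out of the electronic energies, while a hydrogen moves in this step. The earlier and later steps of the cycle were left out.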